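In `Br[c:6]1[cH:4][cH:3]o[cH:1]1.CC/[CH:5]=[CH:2]/C=O>>CC[C@H:5]1[C@H:3]2O[C@H:1]([C:6](Br)=[CH:4]2)[C@@H:2]1C=O`, a bromine atom sits on C6 of the furan ring, and C6 is bonded to C1. C1 and C3 are the two ring carbons bonded to the ring oxygen, and each carries one hydrogen. In the open-chain partner, C5 carries an ethyl group and one hydrogen, and C2 carries a formyl group and one hydrogen.

As drawn, from left to right, this step is a Diels-Alder reaction.

What are the molecules on each side? The left side holds two: a bromofuran, a five-membered ring of four carbons and one oxygen with double bonds C3-C4 and C6-C1, and an unsaturated aldehyde with its double bond at C5-C2. The right side holds one: a bicyclic aldehyde, with a six-membered carbon ring running C1, C2, C5, C3, C4, C6 and the oxygen as a bridge between C1 and C3.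

Which bonds are new, and which are gone? Two bonds form, C3-C5 and C1-C2, each joining a furan carbon to a carbon of the aldehyde's double bond. C5-C2 drops to a single bond, as do C3-C4 and C6-C1. C4-C6 rises to a double bond.

Electronic energies in the gas phase are used throughout; both levels are run on one set of geometries, from B3LYP-D3(BJ)/def2-SVP; a reaction energy is the difference between the separate, relaxed molecules of the two sides.

This step's reaction energy is -8.6 kcal/mol at M06-2X/def2-TZVP and -12.5 kcal/mol at ωB97M-V/def2-TZVP: the reaction energy shifts by -3.9 kcal/mol.

In this class, with 4,069 steps counted, the shift has a median of -2.7 kcal/mol, eight of ten from -4.1 kcal/mol to -1.8 kcal/mol; among those counted, this step lies inside that span.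

Given a further step of the class, take 2.7 kcal/mol off the value at M06-2X/def2-TZVP, and the result estimates that step's reaction energy at ωB97M-V/def2-TZVP, allowing 1.4 kcal/mol (how far that span reaches from its median); the margin tells how well the one level can stand in for the other in this class, not how accurate either is.

This step by the rule: -8.6 kcal/mol less 2.7 kcal/mol comes to -11.3 kcal/mol, against -12.5 kcal/mol at ωB97M-V/def2-TZVP, a gap of 1.2 kcal/mol, inside the margin.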